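What can be trusted before any energy is in hand? Only the drawing: `C[C:1](C)=[S+:8][O-:4].CS[C:3]#[CH:9]>>CS[C:3]1=[CH:9][O:4][S:8][C:1]1(C)C`. On the left, C1 carries two methyl groups and a double bond to S8. S8 bears the formal positive charge, and O4, bonded to it, bears the formal negative charge. On the alkyne, C3 carries the methylthio group and C9 carries one hydrogen.

As drawn, from left to right, this step is a 1,3-dipolar cycloaddition of a sulfine (a thiocarbonyl oxide) to an alkyne.

What has to change? C1-C3 forms and O4-C9 forms, and the product holds a five-membered ring of C1, C3, C9, O4 and S8. C1-S8 drops to a single bond. C3-C9 is drawn triple on the left and double on the right. C1 keeps both methyl groups, and C3 keeps the methylthio group.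

On what structures does any number rest? At the saddle point, the reacting atoms form a ring of five atoms. That structure and the minima on both sides were optimised at B3LYP-D3(BJ)/def2-SVP, and every other level named below is a single point on those geometries.

Two questions stay open. How high is the barrier at each level, and how far does the number shift from one level to another? A convention comes ahead of any value: unless the sentence names something else, read every energy as electronic energy at B3LYP-D3(BJ)/def2-SVP in the gas phase and every barrier as measured from the separated molecules.

Start with the level of the geometries, where the step has an 11.1 kcal/mol barrier at B3LYP-D3(BJ)/def2-SVP in the gas phase, in electronic energy, above the separated molecules. For the two sides of the step, the calculation finds a -60.5 kcal/mol reaction energy at B3LYP-D3(BJ)/def2-SVP in the gas phase, in electronic energy, between the separate, relaxed molecules of the two sides.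

Is that barrier a value of this level alone? A first single point gives a 16.4 kcal/mol barrier at M06-2X/6-311+G(d,p)//B3LYP-D3(BJ)/def2-SVP in the gas phase, in electronic energy, above the separated molecules. The energy balance of the step comes out as a -59.0 kcal/mol reaction energy at M06-2X/6-311+G(d,p)//B3LYP-D3(BJ)/def2-SVP in the gas phase, in electronic energy, between the separate, relaxed molecules of the two sides. What is the shift against the level of the geometries? In electronic energy in the gas phase, the change from B3LYP-D3(BJ)/def2-SVP to M06-2X/6-311+G(d,p)//B3LYP-D3(BJ)/def2-SVP raises the barrier, counted from the separated molecules, by 5.3 kcal/mol.

Now keep that functional and change the basis set. This pairing yields a 14.3 kcal/mol barrier at M06-2X/6-31G(d)//B3LYP-D3(BJ)/def2-SVP in the gas phase, in electronic energy, above the separated molecules. The balance of the step now stands at a -65.3 kcal/mol reaction energy at M06-2X/6-31G(d)//B3LYP-D3(BJ)/def2-SVP in the gas phase, in electronic energy, between the separate, relaxed molecules of the two sides. How large is the shift this time? In electronic energy in the gas phase, the change from B3LYP-D3(BJ)/def2-SVP to M06-2X/6-31G(d)//B3LYP-D3(BJ)/def2-SVP raises the barrier, counted from the separated molecules, by 3.2 kcal/mol.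

One single point remains, with another functional and the basis set of the geometries. It yields a 10.5 kcal/mol barrier at PBE0-D3(BJ)/def2-SVP//B3LYP-D3(BJ)/def2-SVP in the gas phase, in electronic energy, above the separated molecules. For the two sides, the calculation has a -67.2 kcal/mol reaction energy at PBE0-D3(BJ)/def2-SVP//B3LYP-D3(BJ)/def2-SVP in the gas phase, in electronic energy, between the separate, relaxed molecules of the two sides. And the shift? In electronic energy in the gas phase, the change from B3LYP-D3(BJ)/def2-SVP to PBE0-D3(BJ)/def2-SVP//B3LYP-D3(BJ)/def2-SVP moves the barrier, counted from the separated molecules, by 0.6 kcal/mol: the two values count as about the same. Outside that comparison, for steps of this kind the more reliable ωB97M-V/def2-TZVP puts the reaction energy about 10 kcal/mol higher than M06-2X/6-311+G(d,p) does, which would make it about -49 kcal/mol for this step. ωB97M-V/def2-TZVP also gives this step a barrier of 21.4 kcal/mol.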